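How close can a forecast made from the structures alone come to the calculation for this step?

Let us begin with what the forecaster could see: the two structures, the bonds that change, the level and the medium. It could see no number of the calculation at all. The reaction as drawn is `O=c1o[cH:4][cH:9][cH:5][c:6]1C(F)(F)F.OC[C:2]#[CH:7]>>O=C1O[C@H:4]2[CH:9]=[CH:5][C@:6]1(C(F)(F)F)[CH:7]=[C:2]2CO`. As drawn, from left to right, this step is a Diels-Alder reaction of a 2-pyrone with an alkyne. In this drawing, partner A is `O=c1o[cH:4][cH:9][cH:5][c:6]1C(F)(F)F`, which bears C4, C5, C6 and C9, and partner B is `[CH:7]#[C:2]CO`, which bears C2 and C7. Now read the atoms off the structures. C6 bears the trifluoromethyl group and is bonded to the carbon of the carbonyl group, while C4 is bonded to the ring oxygen. C2 bears the hydroxymethyl group, and C7 is the alkyne end that carries hydrogen. Two bonds form, C6-C7 and C4-C2, and the product is a bridged bicyclic lactone.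

The forecaster reasoned that the ring would give up its special stabilization. It reasoned that the linear alkyne would have to bend into an alkene. It thought that alkynes in general would be sluggish partners. The forecaster judged the step demanding and guessed a figure for the barrier.

Next came the two forming bonds, which should differ in length. The forecaster reasoned that C6 would become quaternary and that C7 would approach it with difficulty. It argued that C6 would be the less electrophilic end of the diene. It argued that C4 would be the more electrophilic end and, probably mistakenly, that C2 would be the more electron-rich alkyne carbon, which in such an alkyne is usually the terminal one, C7. On the forecaster's reasoning, C4-C2 should therefore be the shorter bond, and C6-C7 should be clearly longer. The forecaster reasoned that both bonds would still be far from their final lengths. It concluded that the transition state would be central.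

Now we can turn to the calculation, and energies need a convention: barriers are counted from the separated molecules; unless something else is named they are given in electronic energy, in the gas phase, at ωB97M-V/def2-TZVP//B3LYP-D3(BJ)/def2-SVP. Over the whole step the calculation arrives at a reaction energy of -42.2 kcal/mol in electronic energy between the separate, relaxed molecules of the two sides at ωB97M-V/def2-TZVP//B3LYP-D3(BJ)/def2-SVP in the gas phase. What does it cost to bring the two partners to the saddle point? The 21.1 kcal/mol of electronic energy to distort partner A, the 13.0 kcal/mol of electronic energy to distort partner B and the electronic interaction energy of -19.1 kcal/mol between them add up to the barrier of 15.0 kcal/mol in electronic energy above the separated molecules at B3LYP-D3(BJ)/def2-SVP in the gas phase. For the height of the step, the calculation offers several levels: keeping the structures of the saddle point and of the minima on both sides as B3LYP-D3(BJ)/def2-SVP gave them, the barrier in electronic energy above the separated molecules in the gas phase is 15.0 kcal/mol at B3LYP-D3(BJ)/def2-SVP, 23.7 kcal/mol at B3LYP/6-31G(d), 17.9 kcal/mol at M06-2X/6-311+G(d,p), 20.0 kcal/mol at M06-2X/def2-TZVP and 20.0 kcal/mol at ωB97M-V/def2-TZVP. The blind forecast of 27.0 kcal/mol for the barrier in electronic energy above the separated molecules at ωB97M-V/def2-TZVP//B3LYP-D3(BJ)/def2-SVP in the gas phase was 7.0 kcal/mol too high.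

What does the path itself look like? The path runs in one stage, over a saddle point with a single imaginary frequency of 482i cm-1. The optimised structure has C6-C7 at 2.28 Å at the transition state. The forecast of 2.34 Å for C6-C7 was 0.06 Å too long, which counts as a hit. The other forming bond stands at C4-C2 at 2.16 Å. The forecast of 2.18 Å for C4-C2 was 0.02 Å too long, which counts as a hit. For comparison, the path ends with C6-C7 at 1.53 Å at the product end of the path and C4-C2 at 1.53 Å.

The last question needs a definition: by bond order is meant the Wiberg bond order in the IAO basis, by charge the IAO charge, at B3LYP-D3(BJ)/def2-SVP. How far have the two forming bonds come? The calculation has a bond order of 0.31 for C6-C7 at the transition state and a bond order of 0.35 for C4-C2. C6-C7 stands at 32% of its change in bond order, and C4-C2 stands at 36% of its change in bond order. The two forming bonds have made 34% of their change in bond order on average. The blind forecast that the transition state would be central does not hold: the saddle point is early.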